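Groups as drawn in `C/[C:7]([CH3:1])=[C:5](\c1cc(F)cc(F)c1)[CH:2]=[O:6]>>C[C:7](=[CH2:1])/[C:5](c1cc(F)cc(F)c1)=[CH:2]\[OH:6]`: C7 carries two methyl groups, one of them being C1 with H1 on it, while C5 carries an aryl ring and the aldehyde carbon C2.

As drawn, from left to right, this step is a [1,5] sigmatropic shift of hydrogen from a methyl group, cis to the carbonyl group, to the oxygen of an enone or enal, giving a dienol.

The aryl ring is a phenyl ring with two fluorines, each meta to C5. C2 bears O6 and one hydrogen, and the alkene of the reactant lies between C7 and C5, directly next to the aldehyde group, which makes the reactant an enal. H1 passes from C1 to O6: H1-C1 breaks and H1-O6 forms. C1-C7 rises to a double bond, which leaves C1 as a methylene end on C7, beside the other methyl group. C7-C5 drops to a single bond. C5-C2 rises to a double bond, and this alkene carbon C2 keeps its one hydrogen. C2-O6 drops to a single bond, and O6 becomes the oxygen of a hydroxyl group on C2. The product is a dienol, with its two alkene units joined through C7-C5.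

A barrier is counted from the reactant at its lowest located minimum; the barriers told here are electronic energies, all at B3LYP-D3(BJ)/def2-SVP; a solvent model enters by single points alone, on the geometries optimised in the gas phase.

From the gas phase to a conductor-like polarizable continuum model of acetonitrile this step's barrier goes from 25.2 kcal/mol to 25.9 kcal/mol: a change of +0.7 kcal/mol.

Taking the 169 counted steps of the class together, the same change of medium shifts the barrier by +1.1 kcal/mol in the median, and by +0.7 kcal/mol to +1.5 kcal/mol in eight of ten; this step is one of the counted; it lies at the lower edge of that span.

When a further step of the class is taken up, to get the barrier in the conductor-like model of acetonitrile, add 1.1 kcal/mol to the one in the gas phase; the margin that goes with the estimate is 0.4 kcal/mol (so far does the span reach from its median); the margin takes up the spread of the shift: how near a continuum model comes to a real solvent is another matter.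

Carried out on this step, the rule gives 25.2 kcal/mol plus 1.1 kcal/mol, that is 26.3 kcal/mol, while the conductor-like model of acetonitrile gives 25.9 kcal/mol, so that 0.4 kcal/mol lies between the two, inside the margin; the barrier in the gas phase, left as it is, lies 0.7 kcal/mol from the value computed in the conductor-like model of acetonitrile.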